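`CC(C)/[CH:4]=[S+:2]/[O-:6].C[C:1](C1CC1)=[CH2:5]>>CC(C)[C@@H:4]1[S:2][O:6][CH2:5][C@@:1]1(C)C1CC1`

`CC(C)/[CH:4]=[S+:2]/[O-:6].COC[C:1](C)=[CH2:5]>>COC[C@:1]1(C)[C@@H:4](C(C)C)[S:2][O:6][CH2:5]1`

As drawn, from left to right, either reaction is a 1,3-dipolar cycloaddition of a sulfine (a thiocarbonyl oxide) to an alkene.

The single change between the two structures is the group on C1 of the alkene: the cyclopropyl member carries a cyclopropyl ring there, joined through one ring carbon, and the methoxymethyl member carries a methoxymethyl group, joined through its methylene carbon, with the ether oxygen and its methyl group beyond that carbon. Everything else in the drawings is shared. The sulfine has C4, bearing an isopropyl group and a hydrogen, double-bonded to the positively charged S2, and S2 is bonded to the negatively charged O6. In each alkene, C1 also bears a methyl group and is double-bonded to the methylene end, C5. Two bonds form, C4-C1 and O6-C5. As drawn, no bond breaks: C4-S2 and C1-C5 each drop to a single bond. The changed group therefore stands directly on a reacting atom, C1, which is one end of the new C4-C1 bond. Each product is an uncharged saturated five-membered ring that runs C4, S2, O6, C5, C1. In it, C1 bears the methyl group and the changed group, and C4 keeps its isopropyl group and hydrogen.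

The geometries come from B3LYP-D3(BJ)/def2-SVP for both levels; gaps of 1.0 kcal/mol or less are left uncalled; every barrier below is an electronic energy in the gas phase; both members' barriers are counted from the separated molecules.

At B3LYP-D3(BJ)/def2-SVP one finds a barrier of 11.8 kcal/mol for the cyclopropyl member and of 9.8 kcal/mol for the methoxymethyl member: the two lie 2.0 kcal/mol apart, and the methoxymethyl member has the lower barrier.

At ωB97M-V/def2-TZVP the calculation gives 23.5 kcal/mol for the cyclopropyl member and 22.2 kcal/mol for the methoxymethyl member: the methoxymethyl member has the lower barrier, by 1.3 kcal/mol.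

Set against B3LYP-D3(BJ)/def2-SVP, ωB97M-V/def2-TZVP moves the cyclopropyl member's barrier by +11.7 kcal/mol and the methoxymethyl member's by +12.4 kcal/mol; taken as the methoxymethyl member's barrier less the cyclopropyl member's, the gap is -2.0 kcal/mol at B3LYP-D3(BJ)/def2-SVP and -1.3 kcal/mol at ωB97M-V/def2-TZVP, a move of 0.7 kcal/mol.

For the 436 pairs counted in this class, which 356 reactions make up, the median size of a barrier's move is 11.6 kcal/mol, that of a gap's move 0.7 kcal/mol; 1.1 kcal/mol or less is the move of eight gaps in ten; counted over the 297 pairs whose gap is called at B3LYP-D3(BJ)/def2-SVP: the same order at ωB97M-V/def2-TZVP in 249, the other order in none, too close to call in 48; this pair is one of those counted.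

For a further pair of this class, the gap at ωB97M-V/def2-TZVP is estimated as the gap at B3LYP-D3(BJ)/def2-SVP, plus or minus 1.1 kcal/mol in eight cases of ten; a single barrier is another matter: its median move, 11.6 kcal/mol, is at least twice the gap's, 0.7 kcal/mol; these numbers leave aside how near either level comes to the truth.

With 0.7 kcal/mol, the move of this pair's gap lies within the allowance of 1.1 kcal/mol; the order of the two holds, with the methoxymethyl member the lower at B3LYP-D3(BJ)/def2-SVP as at ωB97M-V/def2-TZVP.

How often such an estimate holds was counted on some computed cases of the class; for further cases it may hold less often.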